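Study notes on one step: `c1cnc(/C=c2\[nH]c(/c(=C/c3ccccc3)[nH]c2=O)=O)[c:3](c1)[O-:9].[CH3:2][Cl:4]>>c1(ccccc1)/C=c1\[nH]c(/c([nH]c1=O)=C/c1nccc[c:3]1[O:9][CH3:2])=O.[Cl-:4]`.

The first thought: the forecaster pictured O9 attacking C2 opposite the leaving chloride. The forecaster judged that the main question was how reactive the oxide would be. It reasoned that the charge would spread from O9 into the pyridine ring and on through the exocyclic alkene into the two amide carbonyl groups of the dione ring, which is partly mistaken, as resonance can carry it into only one of them, the carbonyl bonded to that alkene. The forecaster thought the ring nitrogen would also withdraw electron density. The forecaster concluded that O9 would be a soft and weakly basic nucleophile, comparable to or weaker than a simple phenoxide. The forecaster assumed that the attraction between the partners would give the barrier no advantage. It argued that charge would have to concentrate onto the chloride from a well-delocalised anion. The forecaster inferred its barrier from these points. For the lengths, the forecaster reasoned that a weak nucleophile should give a somewhat late or balanced transition state. It expected the breaking carbon-chlorine bond to be stretched beyond its normal length. The forming carbon-oxygen bond should be longer than in the product ether.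

Back to the drawing. In the reactants O9 bears the negative charge and is bonded to C3, and C2 is the methyl carbon of the chloromethane, bonded to Cl4. In the products O9 is bonded to both C3 and C2, and Cl4 is a chloride ion. As drawn, O9-C2 forms and C2-Cl4 breaks.

The change drawn is a displacement of halide from an alkyl halide by an aryloxide.

Behind both geometries and energies stands OrbMol v2 (a neural network potential).

For the energies, values are gas-phase free energy (low modes treated after Grimme, at 298 K and 1 atm), counted from the complex of both partners, except where stated.

The step costs a barrier of 19.8 kcal/mol. The path began from a single initial conformer.

The blind guess of 24.0 kcal/mol for the barrier was 4.2 kcal/mol too high.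

A note on terms: charges and Wiberg bond orders are from GFN2-xTB.

How far have the bonds changed at the saddle point? The bond orders there give O9-C2 with a bond order of 0.37 at the saddle, C2-Cl4 with a bond order of 0.51 and C3-O9 with a bond order of 1.38.

Next, the charge on each partner. The substrate has given up charge at the saddle point, and the chloromethane has taken up charge at the transition state.

Now the lengths of the two bonds drawn as changing. The leaving side has C2-Cl4 measuring 1.80 Å at the path's reactant end and a C2-Cl4 distance of 2.24 Å at the transition state.

The forecast of 2.14 Å for C2-Cl4 proved 0.10 Å too short.

On the side of the new bond, the product has O9-C2 at 1.43 Å at the product end, and the saddle point shows an O9-C2 length of 1.98 Å at the transition state.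

The forecast of 1.93 Å for O9-C2 was 0.05 Å too short. The potential imitates ωB97M-V in def2-TZVPD.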